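Bonds to make and break in `C[C:1]#[N+:6][CH2-:7].CC/[CH:9]=[CH:5]/C=O>>CC[C@H:9]1[C:1](C)=[N:6][CH2:7][C@@H:5]1C=O`: C1-C9 and C7-C5 have to form, and C9-C5 drops to a single bond. No bond breaks completely as drawn, and every atom of both molecules ends up in the product.

Start with the left-hand molecule. Its backbone is C1, N6 and C7 in a row, with a methyl group on C1 and a triple bond between C1 and N6. N6 carries a formal plus charge and C7, a methylene end, carries a formal minus charge, so the molecule is neutral overall with charges on two neighbouring atoms. That makes it a nitrile ylide. C7-N6 is drawn as a single bond on both sides of the arrow. The carbon-nitrogen triple bond of this molecule is a carbon-nitrogen double bond in the product.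

Now the right-hand molecule, an enal with five carbons in its chain. C9 carries the ethyl group, C5 carries the formyl group, and the two are joined by the one carbon-carbon double bond. Ethyl and formyl are drawn on opposite sides of that double bond.

Next, the pairing. C7, the methylene end, bonds to C5, the carbon with the formyl group. C1, the carbon with the methyl group, bonds to C9, the carbon with the ethyl group. C1-C9 and C7-C5 form in the same step.

The product as drawn holds a five-membered ring with one nitrogen in it. Going round: C9, C1, N6, C7, C5, and back to C9. Its carbon-nitrogen double bond stands between C1 and N6, and the methyl group stays on C1. C9 and C5 are stereocentres in the product, with the ethyl group on C9 and the formyl group on C5. The carbon-oxygen double bond of the formyl group is drawn unchanged. The formal charges on N6 and C7 are gone in the product. In the transition state of this step, the carbonyl of the formyl group is s-trans to the reacting C9-C5 double bond.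

Energies are electronic, at B3LYP-D3(BJ)/def2-SVP; the barrier is counted from the complex of the two partners; each number in a solvent rests on single points at the gas-phase geometries and is set against the gas phase; 0.5 kcal/mol or less counts as about the same. The calculation gives this step a barrier of 4.1 kcal/mol in the gas phase. In the conductor-like model acetonitrile lowers the barrier by 2.6 kcal/mol and toluene lowers it by 1.3 kcal/mol. In SMD acetonitrile lowers the barrier by 1.7 kcal/mol and toluene lowers it by 0.7 kcal/mol. Between the conductor-like model and SMD the barrier differs most for acetonitrile: by 0.9 kcal/mol, SMD's being the higher. Charges are IAO charges. The labelled atoms are C1, the carbon with the methyl group, N6, the nitrogen, C7, the methylene carbon, and C9 and C5, the two alkene carbons, and at them C1-C9 and C7-C5 form and C9-C5 drops to a single bond. The labelled atoms bear about as much charge, whatever its sign, at the transition state as at the reactant end of the path. Take 100 steps computed alike whose labelled atoms bear about as much charge, signs aside, at the transition state: acetonitrile in the conductor-like model lowers the barrier in 51 of them, leaves it about the same in 33 and raises it in 16; this step is among the 51 with the lower barrier; in SMD acetonitrile lowers this step's barrier.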